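How high is the barrier of the step `C/[N+:4]([CH2-:7])=[CH:8]/C#N.COC(=O)[CH:6]=[CH2:2]>>COC(=O)[C@H:6]1[C@H:8](C#N)[N:4](C)[CH2:7][CH2:2]1`, and how far does that figure shift from one setting to another?

C8-C6 and C7-C2 have to form, C6-C2 drops to a single bond, and no bond breaks outright. The left-hand reactant is a three-atom unit, C7, N4 and C8, with a nitrogen at its centre. N4 carries a methyl group and a formal positive charge, and it is double-bonded to C8. C7 is a methylene end with a formal negative charge, attached to N4 by a single bond. C8 carries one hydrogen and the cyano group. The right-hand reactant is methyl acrylate, with a two-carbon alkene unit: C6 carries the methyl ester group and C2 is the bare methylene end.

Each new bond joins an end of the three-atom unit to an end of the alkene. The labels pair the two methylene ends, C7 with C2, and the two substituted carbons, C8 with C6. The product is a five-membered ring containing N4, C7, C2, C6 and C8, so the carbon with the cyano group and the carbon with the ester group end up as neighbours. As drawn, N4 in the product has three single bonds, to C7, C8 and its methyl group, and the formal charges of the left-hand reactant are gone. C7 and C2 are now two linked methylene groups, and C6 and C8 are stereocentres, each with one hydrogen. The saddle point between these structures has the endo shape, with the ester carbonyl group s-cis to the reacting C6-C2 double bond.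

No structure was relaxed in a solvent: each number there rests on single points at the gas-phase geometries and is set against the gas phase; energies are electronic, at B3LYP-D3(BJ)/def2-SVP, the barrier counted from the complex of the two partners; 0.5 kcal/mol or less counts as about the same. The calculation finds a barrier of 2.3 kcal/mol in the gas phase. In the conductor-like model acetonitrile raises the barrier by 0.3 kcal/mol and toluene raises it by 0.2 kcal/mol: both count as about the same as in the gas phase. The methyl group on N4 and the methyl group of the ester stand outside the bond changes. In SMD acetonitrile raises the barrier by 0.3 kcal/mol and toluene raises it by 0.2 kcal/mol: both count as about the same as in the gas phase. Which of the two continuum models is used, the conductor-like one or SMD, moves the barrier by no more than 0.5 kcal/mol for either solvent. The cyano group on C8 and the ester group on C6 stay bonded to those atoms through the step. Charges are IAO charges. The labelled atoms are N4, C7 and C8 of the three-atom unit and C6 and C2 of the alkene; at them C8-C6 and C7-C2 form and C6-C2 drops to a single bond, while C7-N4 is drawn single on both sides. Signs aside, the labelled atoms bear 0.11 e less charge at the transition state than at the reactant end of the path. Take 100 steps computed alike whose labelled atoms bear over 0.10 e less charge, signs aside, at the transition state: acetonitrile in the conductor-like model lowers the barrier in 31 of them, leaves it about the same in 38 and raises it in 31; this step is among the 38 with about the same barrier; in SMD acetonitrile leaves this step's barrier about the same.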